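`COC(OC)/C(C)=[C:6]1/[CH2:4][C:8](=O)[O:7]1`

The bonds to deal with are C4-C6 and C8-O7: both break in `COC(OC)/C(C)=[C:6]1/[CH2:4][C:8](=O)[O:7]1>>COC(OC)C(C)=[C:6]=[O:7].O=[C:8]=[CH2:4]`, and none forms. As drawn, from left to right, this step is a [2+2] cycloreversion of a 4-alkylidene beta-lactone to two ketenes. The reactant is a lactone with a four-membered ring made of C4, C6, O7 and C8. C4 is the ring methylene, bonded to C6 and C8 and carrying two hydrogens. C8 is the carbonyl carbon, with a double bond to an oxygen outside the ring and a single bond to the ring oxygen O7. C6 is the other ring neighbour of O7 and carries no hydrogen. Its double bond runs out of the ring to an alkene carbon bearing a methyl group and a dimethoxymethyl group. On the product side, C4-C8 rises to a double bond, giving the unsubstituted ketene, with C4 as its methylene end. O7-C6 also rises to a double bond, and O7 becomes the oxygen of the second ketene, whose terminal carbon bears the methyl and dimethoxymethyl groups. As its zero a barrier has the reactant at its lowest located minimum; one level serves throughout, B3LYP-D3(BJ)/def2-SVP, and the energies are electronic; every structure stays as optimised in the gas phase; a solvent model changes the energy alone. This step has a barrier of 51.5 kcal/mol in the gas phase and one of 48.2 kcal/mol in a conductor-like polarizable continuum model of toluene: the change of medium shifts the barrier by -3.3 kcal/mol. Taking the 55 counted steps of the class together, eight of ten shifts lie from -3.6 kcal/mol to -1.5 kcal/mol, around a median of -2.5 kcal/mol; this step belongs to those counted and lies within that span. With a further step of the class in view, its barrier in the gas phase less 2.5 kcal/mol stands for the one in the conductor-like model of toluene, the margin being 1.1 kcal/mol (so far does the span reach from its median); the margin tells how well the one medium's barrier can stand in for the other's, nothing on the continuum model's accuracy. Carried out on this step, the rule gives 51.5 kcal/mol less 2.5 kcal/mol, that is 49.0 kcal/mol, and the calculation in the conductor-like model of toluene has 48.2 kcal/mol; the gap, 0.8 kcal/mol, lies inside the margin; had nothing been taken off, 3.3 kcal/mol would lie between the two.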